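The two partners are `F[C:5](=[CH2:8])[CH:2]=[O:1]` and `C1CO[CH:6]=[CH:3]C1`. In the first, C5 bears a fluorine atom and is joined on one side to the methylene end C8 and on the other to the aldehyde carbon C2, which carries O1. In the second, a six-membered ring holds one oxygen atom, and that oxygen is bonded directly to C6; C3 is the neighbouring ring carbon, attached to a methylene group of the ring. The product `F[C:5]1=[CH:2][O:1][C@H:3]2CCCO[C@H:6]2[CH2:8]1` contains two fused six-membered rings. To reach it, C8-C6 forms and O1-C3 forms. C5-C2 rises to a double bond. C8-C5 drops to a single bond, C2-O1 drops to a single bond, and C6-C3 drops to a single bond. At the transition state the reacting atoms make up a ring of six, in the exo arrangement.

What would one expect from these structures alone? The forecaster reasoned that the carbon-carbon contact would develop before the oxygen-carbon contact, in the mistaken belief that charge separation built up by the former could be stabilised by the lone pair of the ring oxygen on C6; forming C8-C6 first would in fact leave the positive charge on C3, out of conjugation with that lone pair. The oxygen-carbon closure was expected to come afterwards within the same event, so that the path should pass through one transition state with no intermediate. The forecaster argued that the fluorine on C5 would make the enal a stronger acceptor and that the cyclic enol ether would be a good donor, so that the climb should be an easy one for a cycloaddition in the gas phase. The forecaster judged that the need for carbon-carbon bond development before the summit would place the transition state centrally.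

Following the path requires two conventions. For the energies, unless something else is named, an energy here is an electronic energy at B3LYP-D3(BJ)/def2-SVP in the gas phase, and a barrier is counted from the complex of the two partners. For the electronic descriptors, charges are IAO charges and bond orders are Wiberg bond orders in the IAO basis.

The place to look on the reactant side is the pair of contacts between the two molecules. 24% into the stretch of the path in which the bonds change, the electronic energy at B3LYP-D3(BJ)/def2-SVP in the gas phase stands at 24.3 kcal/mol above the complex of the two partners; C8-C6 is 2.25 Å long (bond order 0.20), O1-C3 is 2.31 Å long (0.13). Next comes the question of where the summit lies, and the transition state lies at 46% of the stretch of the path in which the bonds change. On its position, the blind forecast that the transition state would be central holds: judged by how far the bond changes have come, the transition state is central. The summit corresponds to a barrier in electronic energy above the complex of the two partners at B3LYP-D3(BJ)/def2-SVP in the gas phase that comes to 30.8 kcal/mol. A single-point refinement on the same geometry yields a barrier in electronic energy above the complex of the two partners at ωB97M-V/def2-TZVP//B3LYP-D3(BJ)/def2-SVP in the gas phase that comes to 35.9 kcal/mol. Regarding the height, the blind forecast of 20.0 kcal/mol for the barrier in electronic energy above the complex of the two partners at B3LYP-D3(BJ)/def2-SVP in the gas phase lies 10.8 kcal/mol under the calculated value.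

Beyond the summit the same two contacts remain the thing to watch on the product side. 75% into the stretch of the path in which the bonds change, the electronic energy at B3LYP-D3(BJ)/def2-SVP in the gas phase stands at 17.0 kcal/mol above the complex of the two partners; C8-C6 is 1.64 Å long (bond order 0.89), O1-C3 is 1.90 Å long (0.67). As to the form of the profile, the blind forecast that the path would run in one stage holds: the path runs in one stage. There remains the sequence of the two new bonds. The forecast that C8-C6 would change before O1-C3 along the path has the numbers leaning in its favour: they put C8-C6 ahead, though not by enough on every measure for a firm call.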